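The question is which barrier belongs to each of the two possible ring closures between `C/[N+:8]([O-:9])=[CH:7]/c1ccccc1F` and `C[C:3]#[C:5]C(F)(F)F`, and how their transition states compare.

In the first molecule, C7 carries a hydrogen and the ortho-fluorophenyl group and is double-bonded to N8. N8 carries a methyl group and a formal positive charge, and its other neighbour is O9, with a formal negative charge. In the second molecule, a triple bond joins C3, which bears a methyl group, to C5, which bears the trifluoromethyl group. C7 and O9 are the two ends that must each bond to one alkyne carbon, and there are two ways to pair them.

Path 1 is `C/[N+:8]([O-:9])=[CH:7]/c1ccccc1F.C[C:3]#[C:5]C(F)(F)F>>C[N:8]1[O:9][C:5](C(F)(F)F)=[C:3](C)[C@H:7]1c1ccccc1F`. On this path C7-C3 forms and O9-C5 forms, and the trifluoromethyl-bearing C5 ends up bonded to O9. Path 2 is `C/[N+:8]([O-:9])=[CH:7]/c1ccccc1F.C[C:3]#[C:5]C(F)(F)F>>C[N:8]1[O:9][C:3](C)=[C:5](C(F)(F)F)[C@@H:7]1c1ccccc1F`. Here C7-C5 forms and O9-C3 forms, and the trifluoromethyl-bearing C5 ends up bonded to C7. On both paths C7-N8 drops to a single bond. Each product has a ring of five atoms, with the two alkyne carbons joined by a double bond.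

From the structures one would expect two effects to pull apart. The forecaster reasoned that O9 would prefer C3 on electronic grounds and that this would favour path 2. The forecaster argued that path 2 would bring the aryl-bearing C7 directly against the trifluoromethyl group. The forecaster judged that this penalty would outweigh the electronic bias of a purely inductive group. The forecaster expected that path 1 would have the lower barrier and guessed a size for the gap.

Here the level is ωB97M-V/def2-TZVP//B3LYP-D3(BJ)/def2-SVP in the gas phase, energies are told in electronic energy and a barrier is measured from the separated molecules, save where something else is named. The blind forecast that path 1 would have the lower barrier does not hold: the barrier in electronic energy above the separated molecules at ωB97M-V/def2-TZVP//B3LYP-D3(BJ)/def2-SVP in the gas phase on path 2, 10.1 kcal/mol, is lower than that on path 1, 13.1 kcal/mol. As for the size of the gap, the blind forecast of 2.3 kcal/mol for the gap by which path 1 would lie below the other, both barriers taken in electronic energy above the separated molecules at ωB97M-V/def2-TZVP//B3LYP-D3(BJ)/def2-SVP in the gas phase, came out 5.3 kcal/mol too large.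

Path 2 is favoured over path 1, of the paths computed, and in the calculation the barrier in electronic energy above the separated molecules at ωB97M-V/def2-TZVP//B3LYP-D3(BJ)/def2-SVP in the gas phase of path 1 lies 3.0 kcal/mol above that of path 2.

Now the transition states themselves, where the reacting atoms form a ring of five atoms on each path. Bond orders are Wiberg bond orders in the IAO basis, at B3LYP-D3(BJ)/def2-SVP. On path 1, C7-C3 has made 34% of its change in bond order at the transition state of path 1, and O9-C5 has made 34% of its change in bond order. On path 2, C7-C5 has made 31% of its change in bond order at the transition state of path 2, and O9-C3 has made 31% of its change in bond order. O9-C3 and C7-C5 are about equally far along at the transition state of path 2. The transition state is early in both paths. The two paths are about the same in the mean share of their change in bond order that the two forming bonds have made and the synchronicity, all at the transition state.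

Next come the two products: the reaction energy in electronic energy between the separate, relaxed molecules of the two sides at ωB97M-V/def2-TZVP//B3LYP-D3(BJ)/def2-SVP in the gas phase on path 1, -47.1 kcal/mol, is higher than that on path 2, -53.2 kcal/mol. The geometries come from a second method, and on that method the barrier in electronic energy above the separated molecules at B3LYP-D3(BJ)/def2-SVP in the gas phase on path 2, 5.8 kcal/mol, is lower than that on path 1, 9.0 kcal/mol.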